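On seeing `C=[C:9](/[CH:7]=[C:3](\C)N)[O:5]O` and `C=[C:9]=[CH:7][C:3](C)(N)[O:5]O`, the forecaster thought of a shift of an oxygen substituent from one end of a three-carbon unit to the other. The drawn structures show what has to happen. The hydroperoxy oxygen O5 sits on C9 in the reactant and on C3 in the product. C9-O5 breaks and C3-O5 forms. C3, which bears the amino group and a methyl group, ends with four single bonds, and C9 ends as the middle carbon of an allene. The reacting atoms C9, C7, C3 and O5 make up a ring of four atoms at the transition state.

The forecaster reasoned that a shift of this kind should be costly when it runs through a purely nonpolar pathway. It reasoned further that the nitrogen lone pair would push electron density through the carbon chain toward C9, and that the hydroperoxy oxygen should be able to leave with some negative charge. The forecaster pictured a polarized transition state, with positive charge that would be spread over the carbon skeleton and the nitrogen. This charge separation was expected to bring the barrier down, but the forecaster thought that without a solvent the separation would stay costly. On the geometry, the forecaster expected O5 to bridge the two carbon termini at roughly equal distances. It expected the forming contact to be the slightly longer of the two, since the forecaster judged C3 to be the more substituted carbon. With both partial bonds stretched to a like degree, the transition state should lie centrally between the two minima.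

The geometry comes before the energy. The calculation gives lengths of 2.06 Å for C3-O5 and 1.98 Å for C9-O5 at the transition state. For reference, it gives a C9-O5 distance of 1.38 Å at the reactant end of the path and a C3-O5 distance of 1.45 Å at the product end of the path. A word on definitions is needed at this point: charges are IAO charges and bond orders are Wiberg bond orders in the IAO basis, at B3LYP-D3(BJ)/def2-SVP. In these terms the saddle point shows a bond order of 0.33 for C3-O5 at the transition state and a bond order of 0.36 for C9-O5. As a measure of position, on average the two forming and breaking bonds stand at 51% of their change in bond order. The charge on the migrating oxygen can be followed as well: the calculation gives a charge of -0.18 e on O5 at the reactant end of the path and a charge of -0.36 e on O5 at the transition state. For the carbon that receives it, the calculation gives a charge of 0.15 e on C3 at the reactant end of the path and a charge of 0.28 e on C3 at the transition state. As to the course of the path, the path runs in one stage.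

The energy needs its convention: barriers are counted from the minimum at the reactant end of the path; unless something else is named they are given in electronic energy, in the gas phase, at ωB97M-V/def2-TZVP//B3LYP-D3(BJ)/def2-SVP. The calculation gives a barrier of 55.7 kcal/mol in electronic energy above the minimum at the reactant end of the path at ωB97M-V/def2-TZVP//B3LYP-D3(BJ)/def2-SVP in the gas phase. It also gives a reaction energy of 13.4 kcal/mol in electronic energy between the minima at the two ends of the path at ωB97M-V/def2-TZVP//B3LYP-D3(BJ)/def2-SVP in the gas phase.

The verdicts can now be taken item by item. On the forming bond: the blind forecast of 2.05 Å for C3-O5 at the transition state came out 0.01 Å too short, which counts as a hit. On the breaking bond: the forecast of 1.95 Å for C9-O5 came out 0.03 Å too short, which counts as a hit. On the place of the saddle point along the path: the blind forecast that the transition state would be central holds: the saddle point is central. On the height of the barrier: the blind forecast of 33.0 kcal/mol for the barrier in electronic energy above the minimum at the reactant end of the path at ωB97M-V/def2-TZVP//B3LYP-D3(BJ)/def2-SVP in the gas phase came out 22.7 kcal/mol too low.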